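`C[C:5]#[N+:10][C-:3](C1CCC1)[CH:9]=[C:1](C)[CH3:4]`

The bonds to make and break are H4-C5 and H4-C4, in this reaction: `C[C:5]#[N+:10][C-:3](C1CCC1)[CH:9]=[C:1](C)[CH3:4]>>C/[CH:5]=[N:10]/[C:3](C1CCC1)=[CH:9]\[C:1](C)=[CH2:4]`. H4 starts on C4, a methyl carbon attached to C1, and ends on C5, the nitrile carbon, which also carries a methyl group. As drawn, from left to right, this step is a [1,6] shift of hydrogen from a methyl group, cis to the dipole on the far carbon of the vinyl group, to the nitrile carbon of a C-vinyl nitrile ylide, giving a 2-azatriene.

Walk the chain between the two carbons: C4, C1, C9, C3, N10, C5. In the reactant, C3 carries the formal negative charge and the cyclobutane ring, N10 carries the formal positive charge, and C5 is triple-bonded to N10. In the product, both formal charges are gone. C4-C1 rises to a double bond, C9-C3 rises to a double bond, C1-C9 drops to a single bond, and C5-N10 drops to a double bond. So one hydrogen moves, and the double bonds of the chain are redrawn with it.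

How much energy does it take to carry H4 across from C4 to C5? And how much does that figure depend on the level of theory a paper happens to use?

The saddle point and the minima on both sides were optimised at B3LYP-D3(BJ)/def2-SVP, and M06-2X/def2-TZVP and ωB97X-D/def2-SVP are single points on those geometries. The level is B3LYP-D3(BJ)/def2-SVP in the gas phase, the energies are given in electronic energy and a barrier is counted from the reactant at its lowest located minimum, unless something else is named.

Start with the change of level. Set against B3LYP-D3(BJ)/def2-SVP, M06-2X/def2-TZVP//B3LYP-D3(BJ)/def2-SVP raises the barrier, counted from the reactant at its lowest located minimum, by 3.8 kcal/mol; both barriers are in electronic energy in the gas phase. Now the barriers themselves. One set of structures, the saddle point and the minima on both sides as optimised at B3LYP-D3(BJ)/def2-SVP, gives a barrier in electronic energy above the reactant at its lowest located minimum in the gas phase of 11.2 kcal/mol at B3LYP-D3(BJ)/def2-SVP, 15.0 kcal/mol at M06-2X/def2-TZVP and 12.2 kcal/mol at ωB97X-D/def2-SVP.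

That leaves the other end of the path, with the former H4 on C5 and the product `C=C(C)/C=C(\N=C\C)C1CCC1` in hand. How does it stand against the reactant `CC#[N+][C-](C=C(C)C)C1CCC1`? The hydrogen shift comes with a reaction energy of -21.5 kcal/mol between the reactant and the product, each at its lowest located minimum, in electronic energy at B3LYP-D3(BJ)/def2-SVP in the gas phase. Next comes a reaction energy of -24.8 kcal/mol between the reactant and the product, each at its lowest located minimum, in electronic energy at M06-2X/def2-TZVP//B3LYP-D3(BJ)/def2-SVP in the gas phase. Last stands a reaction energy of -22.5 kcal/mol between the reactant and the product, each at its lowest located minimum, in electronic energy at ωB97X-D/def2-SVP//B3LYP-D3(BJ)/def2-SVP in the gas phase.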